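On seeing the structures, the forecaster thought of a single cyclic reorganisation in which a vinyl carbon would be handed from nitrogen to oxygen. The drawn reaction is `C=[CH:3][N:9](N)C[CH:2]=[O:4]>>C=[CH:3][O:4][CH:2]1C[N:9]1N`. In the reactant `C=[CH:3][N:9](N)C[CH:2]=[O:4]` the nitrogen N9 carries an amino group, the vinyl carbon C3 and a methylene group, and that methylene group is bonded to the aldehyde carbon C2. In the product `C=[CH:3][O:4][CH:2]1C[N:9]1N` the atoms N9, C2 and the methylene carbon make a three-membered ring, and O4 sits between C2 and C3. Between the two pictures N9-C2 forms, C3-O4 forms and N9-C3 breaks. The bond C2-O4 drops to a single bond. The four reacting atoms N9, C3, O4 and C2 make a ring of four at the saddle point.

The forecaster reasoned that such a four-centre shift of a carbon between two heteroatoms should be cramped and electronically costly. It reasoned that C3 would have to be partly bonded to nitrogen and oxygen at once, while the nitrogen lone pair would be committed to the attack on C2. The forecaster argued that the conjugation between the vinyl group and N9 would be given up at the saddle point, and that the conjugation of the vinyl group with oxygen in the product should repay it only in part. In the forecaster's view the amino group on N9 would make the nitrogen a poorer nucleophile and would add lone-pair repulsion in the closing ring. From these points the forecaster expected a high barrier. The forecaster judged that the small ring of the product should make the product side costly, so that the transition state was expected to look like the product. The bond from nitrogen to C3 was expected to be stretched and the bond from C3 to oxygen was expected to be largely made.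

The geometry comes first. The calculation gives, for the saddle point, lengths of 1.48 Å for N9-C2 and 1.75 Å for C3-O4 and 1.74 Å for N9-C3 at the transition state. For what these lengths mean in bonding, by bond order is meant the Wiberg bond order in the IAO basis, by charge the IAO charge, at B3LYP-D3(BJ)/def2-SVP on the data set's geometries. The calculation gives N9-C2 with a bond order of 0.84 at the transition state, and C2-O4 with a bond order of 1.11. The two bonds to the vinyl carbon appear as C3-O4 with a bond order of 0.55 and N9-C3 with a bond order of 0.60. On how far each has come: N9-C2 has made 87% of its change in bond order, and C3-O4 has made 52% of its change in bond order. For the breaking bond, N9-C3 has made 48% of its change in bond order. The ring closure and the transfer of C3 can be set side by side: at the transition state, C3-O4 is less advanced than N9-C2, and C3-O4 and N9-C3 are about equally far along at the transition state. As an average, the three forming and breaking bonds have made 62% of their change in bond order on average at the transition state. The calculation also gives a synchronicity of 0.80 at the transition state.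

The question of height now needs a convention: energies are given in electronic energy at B3LYP-D3/TZVP in the gas phase, unless something else is named, and a barrier is counted from the reactant as the data set optimised it on its own. The energies are the RGD1 data set's own, at B3LYP-D3/TZVP; the set assigned the saddle point to this reaction with a trained classifier and reports no path followed from it at a DFT level; bond orders and charges are ours, at B3LYP-D3(BJ)/def2-SVP on the data set's geometries. The calculation gives a barrier of 82.2 kcal/mol in electronic energy at B3LYP-D3/TZVP in the gas phase (above the reactant as the data set optimised it on its own). Between the two sides it gives a reaction energy of 28.7 kcal/mol in electronic energy at B3LYP-D3/TZVP in the gas phase (between the molecules of the two sides, each as the data set optimised it on its own). For the back reaction it gives a reverse barrier of 53.6 kcal/mol in electronic energy at B3LYP-D3/TZVP in the gas phase (above the product as the data set optimised it on its own).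

The verdicts are taken guess by guess. On the height: the blind forecast of 48.0 kcal/mol for the barrier in electronic energy at B3LYP-D3/TZVP in the gas phase (above the reactant as the data set optimised it on its own) came out 34.2 kcal/mol too low. On the look of the saddle point: the blind forecast that the transition state would be late holds: this is a late transition state. On the forming bond to oxygen: the blind forecast of 1.95 Å for C3-O4 at the transition state came out 0.20 Å too long. On the breaking bond to nitrogen: the forecast of 2.05 Å for N9-C3 came out 0.31 Å too long.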